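`Clc1ccccc1[C:10]([CH:2]=[C:1]=[O:8])=[O:6].CO[C:9]#[CH:5]`

Which bonds have to be made and broken, among O6, C9, C1 and C5, in `Clc1ccccc1[C:10]([CH:2]=[C:1]=[O:8])=[O:6].CO[C:9]#[CH:5]>>CO[c:9]1[o:6][c:10](-c2ccccc2Cl)[cH:2][c:1](=[O:8])[cH:5]1`?

As drawn, from left to right, this step is a [4+2] cycloaddition of an alpha-oxoketene with an alkyne to a 4H-pyran-4-one.

The new bonds are O6-C9 and C1-C5. No bond breaks. Each of the two molecules on the left gives one end to each new bond.

What are those two molecules? One is a chain of three carbons, C10, C2 and C1. C10 is a ketone carbon, double-bonded to O6 and carrying an ortho-chlorophenyl group. C2 bears one hydrogen and is double-bonded to C1, and C1 is double-bonded to O8. The other molecule is a terminal alkyne: C9 is triple-bonded to C5, a methoxy group stands on C9, and C5 bears one hydrogen.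

What stands on the right? There is one molecule, `CO[c:9]1[cH:5][c:1](=[O:8])[cH:2][c:10](-c2ccccc2Cl)[o:6]1`, with a six-membered ring of one oxygen and five carbons, read round as O6, C9, C5, C1, C2, C10. The ring oxygen O6 lies between C9, with its methoxy group, and C10, with its ortho-chlorophenyl group. C1 is the ring carbonyl carbon, bonded to C2, C5 and O8, and O8 stands outside the ring.

Which drawn bonds between the old partners differ across the two sides? O6-C10 drops to a single bond. C2-C1 drops to a single bond. C10-C2 rises to a double bond. C9-C5, a triple bond on the left, is a double bond on the right.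

Each reaction energy is taken between the separate, relaxed molecules of the two sides; one set of geometries, optimised at B3LYP-D3(BJ)/def2-SVP, serves both levels; electronic energies in the gas phase are used throughout. The reaction energy of this step is -75.5 kcal/mol at B3LYP-D3(BJ)/def2-SVP, -68.4 kcal/mol at B3LYP-D3(BJ)/def2-TZVP, a shift of +7.1 kcal/mol. Within the class, over 277 counted steps, the median shift is +7.7 kcal/mol and eight of ten fall between +7.0 kcal/mol and +8.8 kcal/mol; among those counted, this step lies inside that span. For a further step in this class, the reaction energy at B3LYP-D3(BJ)/def2-TZVP is estimated as the one at B3LYP-D3(BJ)/def2-SVP plus 7.7 kcal/mol, allowing 1.1 kcal/mol (how far the span above reaches from its median); the margin is on the shift between the two levels alone, not on how accurate either level is. For this step the rule yields -75.5 kcal/mol plus 7.7 kcal/mol, that is -67.8 kcal/mol; the calculation at B3LYP-D3(BJ)/def2-TZVP has -68.4 kcal/mol, a gap of 0.6 kcal/mol, inside the margin.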